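`FC(F)[C:9](C(F)F)=[O+:5][O-:1].[OH2:4]`

Two difluoromethyl groups sit on C9, the carbon of the carbonyl oxide. C9 also carries a double bond to O5, which bears a formal positive charge and is joined to O1, the oxygen with the formal negative charge. The step as drawn is `FC(F)[C:9](C(F)F)=[O+:5][O-:1].[OH2:4]>>FC(F)[C:9](C(F)F)([O:5][OH:1])[OH:4]`.

As drawn, from left to right, this step is an addition of the O-H bond of a single water or alcohol molecule across a carbonyl oxide, computed in the gas phase.

What stands on each side? On the left are two molecules: the carbonyl oxide `[O-:1][O+:5]=[C:9](C(F)F)C(F)F` and water `[OH2:4]`, whose oxygen O4 holds H4 and one further hydrogen. On the right is one molecule, `[OH:1][O:5][C:9]([OH:4])(C(F)F)C(F)F`. Its C9 bears a hydroxyl group, which contains O4, and a chain of O5, O1 and H4 that ends in a hydrogen on O1. The formal charges of O5 and O1 are gone on this side.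

Which bonds differ between the two sides? Two bonds form and one breaks. C9-O4 is a new bond, joining the water oxygen to the carbon. O1-H4 is a new bond too, and O4-H4 breaks, so H4 passes from O4 to O1.

What becomes of the link between the carbon and its oxygen? C9-O5 drops to a single bond, and C9 now has four single bonds.

Both levels are run on one set of geometries, from B3LYP-D3(BJ)/def2-SVP; electronic energies in the gas phase are used throughout; each reaction energy is taken between the separate, relaxed molecules of the two sides.

At M06-2X/def2-TZVP this step's reaction energy is -60.7 kcal/mol; at ωB97M-V/def2-TZVP it is -57.9 kcal/mol; that is a shift of +2.8 kcal/mol.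

Within the class, over 95 counted steps, the shift has a median of +1.6 kcal/mol, eight of ten from +0.5 kcal/mol to +2.2 kcal/mol; among those counted, this step lies over that span.

As to a further step of the class, its reaction energy at M06-2X/def2-TZVP plus 1.6 kcal/mol stands for the one at ωB97M-V/def2-TZVP, give or take 1.1 kcal/mol, as far as that span reaches from the median; the margin is on the shift between the two levels alone, not on how accurate either level is.

For this step the rule yields -60.7 kcal/mol plus 1.6 kcal/mol, that is -59.1 kcal/mol, against -57.9 kcal/mol at ωB97M-V/def2-TZVP, 1.2 kcal/mol away, outside the margin.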